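`[CH:2]#[N+:7][CH2-:5].COC(=O)c1ccc([C:3]#[CH:6])cc1`

You have two bonds to make in this step, C2-C6 and C5-C3, and this is the reaction that asks for them: `[CH:2]#[N+:7][CH2-:5].COC(=O)c1ccc([C:3]#[CH:6])cc1>>COC(=O)c1ccc([C:3]2=[CH:6][CH:2]=[N:7][CH2:5]2)cc1`. As drawn, from left to right, this step is a 1,3-dipolar cycloaddition of a nitrile ylide to an alkyne.

What do you have on the left? One molecule is the nitrile ylide `[CH:2]#[N+:7][CH2-:5]`, a chain of three heavy atoms running C2, N7, C5. C2 carries one hydrogen and C5 carries two. As drawn, N7 holds a formal plus charge and C5 a formal minus charge. The other molecule is the alkyne `[CH:6]#[C:3]c1ccc(C(=O)OC)cc1`, a benzene ring with the alkyne and a methyl ester group para to each other. C3 is the alkyne carbon that carries the benzene ring, and C6 is the terminal alkyne carbon with one hydrogen.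

And on the right? You have one molecule, `COC(=O)c1ccc(C2=CC=NC2)cc1`. It holds a five-membered ring with one nitrogen in it, and the benzene ring with its ester group is a substituent on that ring.

Which end meets which? C2 bonds to C6, the hydrogen-bearing carbon of the alkyne, and C5 bonds to C3, the carbon bearing the benzene ring. What is gone? No bond is lost outright. C6-C3 is drawn triple on the left and double on the right. C2 and N7 are likewise joined by a triple bond on the left and a double bond on the right. The two formal charges of the ylide are absent from the product as drawn.

The two reaction energies told here are taken between the separate, relaxed molecules of the two sides, as the product side's energy less the reactant side's; a single level serves throughout, B3LYP-D3(BJ)/def2-SVP in the gas phase, for geometries and harmonic frequencies too; in this class two molecules become one. The correction of this step is +6.4 kcal/mol: its reaction energy is -93.7 kcal/mol in electronic energy and -87.3 kcal/mol with zero-point energy. The correction is a change in zero-point energy, the energy that every vibration keeps even at absolute zero: two molecules end as one, so free motion has turned into further vibrations, and the product side holds more zero-point energy. Taking every class together, over 22,029 computed steps in which two molecules become one, none larger than 28 non-hydrogen atoms, the median of the corrections is +4.5 kcal/mol and four in five fall between +3.4 kcal/mol and +5.6 kcal/mol; where no class is known, add 4.5 kcal/mol to the electronic reaction energy and keep a margin of 1.1 kcal/mol. That count is mostly of cycloadditions, though, and a whole class of any kind can lie outside its margin. In this class by itself 296 steps are counted: a median correction of +5.7 kcal/mol, with four in five from +5.4 kcal/mol to +6.4 kcal/mol; the step told here stands at the upper end of that range. On a further step of the class the estimate of the reaction energy with zero-point energy is its electronic reaction energy plus 5.7 kcal/mol, give or take 0.7 kcal/mol, that range's farthest reach from its median; both margins are on the correction between the two kinds of energy, neither on the level's own error. On this step, by the count of molecules alone, -93.7 kcal/mol plus 4.5 kcal/mol gives -89.2 kcal/mol, 1.9 kcal/mol from the computed -87.3 kcal/mol: outside the count's margin of 1.1 kcal/mol. The class's rule yields -93.7 kcal/mol plus 5.7 kcal/mol, that is -88.0 kcal/mol, and leaves 0.7 kcal/mol to the computed -87.3 kcal/mol: inside the class's margin of 0.7 kcal/mol; the nearer estimate is the class's.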